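Groups first. `C[C:4](C)=[CH:3]N` has a double bond between C3 and C4. C4 carries two methyl groups. C3 carries an amino group and one hydrogen. `C[C:9](N)=[O:7]` has a double bond between C9 and O7. C9 carries a methyl group and an amino group. O7 carries nothing else. The reaction as drawn is `C[C:4](C)=[CH:3]N.C[C:9](N)=[O:7]>>C[C@@:9]1(N)[O:7][C:4](C)(C)[C@@H:3]1N`.

I read the bonds off that line. C9-C3 forms. O7-C4 forms. C4-C3 drops to a single bond. C9-O7 drops to a single bond. C9, O7, C4 and C3 close a ring of four atoms. No atom leaves. Both methyl groups stay on C4, and each amino group stays on its carbon.

What would one make of this from the structures alone? The forecaster pictured a thermal joining of two double bonds into a four-membered ring. With no proton transfer and no leaving group, one transition state should carry all the bond changes. So one would expect a path in one stage. The forecaster reasoned that the enamine would be nucleophilic at C4 and would carry positive character at C3. It reasoned that the amide would be electrophilic at C9 and nucleophilic at O7. Pairing C3 with C9 and C4 with O7 would then unite electrophile with electrophile and nucleophile with nucleophile. The forecaster concluded that no zwitterion could form comfortably. It thought that the amide's own nitrogen would deactivate C9 further. The forecaster argued that a new bond at C4 would add to the cost, since C4 would end up bearing two methyl groups and the oxygen. From all that the forecaster guessed a value for the barrier. It expected C9-C3 to run ahead of O7-C4 in the same stage. It reasoned that C3 would be the easier carbon to reach and that O7 would have to reach the carbon with the two methyl groups. The transition state should sit midway along the path, with both new bonds partly formed.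

I keep four questions in hand: the height, the place of the top, the sequence, the number of stages. Now I turn to the calculation. The level is B3LYP-D3(BJ)/def2-SVP in the gas phase and the energies are given in electronic energy, unless something else is named; a barrier is counted from the complex of the two partners. By bond order is meant the Wiberg bond order in the IAO basis.

I start on the climb and watch the two new contacts, C9-C3 and O7-C4. At 23% of the stretch of the path in which the bonds change the electronic energy at B3LYP-D3(BJ)/def2-SVP in the gas phase is 60.1 kcal/mol above the complex of the two partners, with C9-C3 at 2.10 Å (bond order 0.24), O7-C4 at 2.08 Å (0.12).

I go on to the top of the path. Where does it lie? The transition state comes at 34% of the stretch of the path in which the bonds change. The blind forecast that the transition state would be central does not hold: judged by how far the bond changes have come, the transition state is early.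

How high is that top? The saddle point carries a barrier in electronic energy above the complex of the two partners at B3LYP-D3(BJ)/def2-SVP in the gas phase that comes to 63.6 kcal/mol. Next to it stands a barrier in electronic energy above the complex of the two partners at ωB97M-V/def2-TZVP//B3LYP-D3(BJ)/def2-SVP in the gas phase that comes to 62.7 kcal/mol. On the height, the blind forecast of 42.0 kcal/mol for the barrier in electronic energy above the complex of the two partners at B3LYP-D3(BJ)/def2-SVP in the gas phase lies 21.6 kcal/mol under the calculated value.

Do the two new bonds change together or one after the other? C9-C3 reaches half of its change at 36% of the stretch of the path in which the bonds change. O7-C4 reaches half of its change at 44% of that stretch. As for the sequence, the blind forecast that C9-C3 would change before O7-C4 along the path has the numbers leaning for it: they put C9-C3 ahead, though not by enough on every measure for a firm call.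

One question is left, the number of stages. The forecast that the path would run in one stage holds: along the path the bonds change in one stage.

I look once more at the same two contacts, now past the top. At 77% of the stretch of the path in which the bonds change the electronic energy at B3LYP-D3(BJ)/def2-SVP in the gas phase is 34.7 kcal/mol above the complex of the two partners, with C9-C3 at 1.71 Å (bond order 0.85), O7-C4 at 1.72 Å (0.76). At 77% of that stretch the path is not yet at its end: the energy there lies 21.0 kcal/mol above the minimum at the product end of the path. The whole path carries a reaction energy in electronic energy between the minima at the two ends of the path at B3LYP-D3(BJ)/def2-SVP in the gas phase that comes to 13.7 kcal/mol.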